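What actually happens, bond by bond, when this molecule gives up its nitrogen?

Good question, and the way in is to draw everything out. Start at the reactant end of the path, where the molecule is `Cc1ccc(C[CH2:3][C:9](=O)[CH:1]=[N+:8]=[N-:7])cc1` and no bond has started to change. Read it from the left: a methyl group on a benzene ring and, para to it, a chain of two methylene carbons. The second of these is C3. C3 is bonded to the carbonyl carbon C9, and C9 is bonded to C1. C1 carries one hydrogen and the two nitrogens, N8 and N7, with a formal plus charge on N8 and a formal minus charge on N7.

Now set the whole change down next to that: `Cc1ccc(C[CH2:3][C:9](=O)[CH:1]=[N+:8]=[N-:7])cc1>>Cc1ccc(C[CH2:3][CH:1]=[C:9]=O)cc1.[N:8]#[N:7]`. Compare the two sides atom by atom.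

As drawn, from left to right, this step is a Wolff rearrangement.

On the right, C3 is bonded to C1, and C9 is bonded only to C1 and to its oxygen. The two nitrogens stand apart as `[N:8]#[N:7]`. The list of changes reads straight off the drawing. The C3-C1 bond forms. The C3-C9 bond breaks. The C1-N8 bond breaks. C9-C1 rises to a double bond, and N8-N7 becomes the triple bond of the nitrogen molecule. One bond forms and two break, and the benzene ring and its methyl group stay as drawn on both sides.

What the drawing leaves open is a set of questions. Where along the path does the transition state lie? How high is the barrier? And do these bonds change together or one after the other?

To answer them we need numbers, and those come with conventions. Barriers are counted from the minimum at the reactant end of the path; unless something else is named they are given in electronic energy, in the gas phase, at B3LYP-D3(BJ)/def2-SVP. As for the atoms and bonds, the charges are IAO charges and the bond orders are of Wiberg's kind, in the IAO basis.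

Take the position of the transition state to begin with. The transition state lies at 39% of the stretch of the path in which the bonds change. Judged by how far the bond changes have come, the transition state is early.

Stop at that point and look at three distances in the molecule: C3 to C1, C3 to C9, and C1 to N8. At 39% of the stretch of the path in which the bonds change the electronic energy at B3LYP-D3(BJ)/def2-SVP in the gas phase is 43.0 kcal/mol above the minimum at the reactant end of the path, with C3-C1 at 2.23 Å (bond order 0.17), C3-C9 at 1.59 Å (0.81), C1-N8 at 2.19 Å (0.22).

How high is the barrier, then? The height to clear is a barrier of 43.0 kcal/mol in electronic energy above the minimum at the reactant end of the path at B3LYP-D3(BJ)/def2-SVP in the gas phase. Beside it stands a barrier of 32.6 kcal/mol in electronic energy above the minimum at the reactant end of the path at ωB97M-V/def2-TZVP//B3LYP-D3(BJ)/def2-SVP in the gas phase.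

Now for the sequence of the changes. Along the path the bonds change in one stage. How do the three bonds compare at the transition state? At the transition state, C3-C1 is less advanced than C1-N8, and C1-N8 is further along than C3-C9 at the transition state. And over the whole stretch? Along the path C3-C1 lags behind C1-N8, and along the path C3-C9 lags behind C1-N8.

Now move along to a point near the close of the stretch and look at the same three distances once more, keeping your eye on the carbon that has changed its neighbour. At 97% of the stretch of the path in which the bonds change the electronic energy at B3LYP-D3(BJ)/def2-SVP in the gas phase is 1.2 kcal/mol below the minimum at the reactant end of the path, with C3-C1 at 1.59 Å (bond order 0.89), C3-C9 at 2.12 Å (0.10), C1-N8 at 2.91 Å (0.00).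

At 97% of that stretch the path is not yet at its end: the energy there lies 20.5 kcal/mol above the minimum at the product end of the path. The calculation gives a -21.7 kcal/mol reaction energy in electronic energy between the minima at the two ends of the path at B3LYP-D3(BJ)/def2-SVP in the gas phase. This step's reaction energy is better taken from ωB97M-V/def2-TZVP, which on the same geometries gives -31.9 kcal/mol.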